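`CCC(=O)[C@H:3]1[CH2:1][C:4](OC)=[N:2]1`

How far apart do the ring carbons C1 and C3 stand at the highest point of this step, and what does reaching that point cost? The case under discussion is `CCC(=O)[C@H:3]1[CH2:1][C:4](OC)=[N:2]1>>CCC(=O)/[CH:3]=[N:2]\[C:4](OC)=[CH2:1]`. As drawn, from left to right, this step is a four-electron ring opening of a 1-azetine.

The reactant holds a four-membered ring of three carbons and one nitrogen. Within that ring, C3 carries the propanoyl group and is bonded to both C1 and N2. C1 is a methylene, and C4 carries the methoxy group and stands double-bonded to N2. Reading across to the product, C1-C3 breaks and the ring is gone. The product is an open chain in which C1 is a methylene end on C4. C1-C4 rises to a double bond, N2-C3 rises to a double bond, and C4-N2 drops to a single bond. The two substituents therefore stand on atoms of the changing bonds, one at each end of the ring's carbon framework.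

The drawing leaves several matters open. How long is C1-C3 at the transition state? How far has each of the four changing bonds come there, and where does that structure lie between reactant and product? Does either carbon of the breaking bond take up charge?

In what follows, bond orders are Wiberg bond orders in the IAO basis and charges are IAO charges, at B3LYP-D3(BJ)/def2-SVP. The optimised structures have a C1-C3 distance of 1.55 Å at the reactant end of the path and a C1-C3 distance of 2.19 Å at the transition state. Judged by bond order, C1-C3 has covered 52% of the way to its product bond order, and the calculation assigns a C1-C3 bond order of 0.50. The other three bonds on the list appear with a C1-C4 bond order of 1.25, an N2-C3 bond order of 1.36 and a C4-N2 bond order of 1.44. Along the reaction coordinate, the saddle point is central, and the path has a single stage.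

The question of charge is answered atom by atom, each carbon beside its own starting value. The methylene carbon appears as C1 with a charge of -0.29 e at the reactant end of the path, and then as C1 with a charge of -0.35 e at the transition state. The carbon bearing the propanoyl group appears as C3 with a charge of -0.03 e at the reactant end of the path, and then as C3 with a charge of 0.01 e at the transition state.

Two questions about energy remain: how high is this structure, and where does the step end? For both, the level is ωB97M-V/def2-TZVP//B3LYP-D3(BJ)/def2-SVP in the gas phase and the energies are given in electronic energy, unless something else is named; a barrier is counted from the minimum at the reactant end of the path. The calculation gives a barrier of 38.0 kcal/mol in electronic energy above the minimum at the reactant end of the path at ωB97M-V/def2-TZVP//B3LYP-D3(BJ)/def2-SVP in the gas phase. The open-chain product closes the path with a 14.5 kcal/mol reaction energy in electronic energy between the minima at the two ends of the path at ωB97M-V/def2-TZVP//B3LYP-D3(BJ)/def2-SVP in the gas phase.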